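Student: How close can somebody come to the transition state of this formyl shift from the drawn structures alone?

Let us begin with what the forecaster could see. It had the reactant `N/[C:6](=[CH:7]/O)[CH2:1][CH:2]=O` and the product `N[C:6]([C@H:7](O)[CH:2]=O)=[CH2:1]`, the list of bonds that change, the method and the medium. It had no energy, no distance and no bond order from the calculation.

The drawing itself says a good deal. C2 is the carbon of the aldehyde group, and in the reactant it hangs on the methylene carbon C1. C1 is joined to C6, which bears the amino group, and C6 is doubly bonded to C7, which bears the hydroxyl group. In the product C2 sits on C7. So C1-C2 breaks and C7-C2 forms. C6-C7 drops to a single bond, and C1-C6 rises to a double bond. The reacting atoms C1, C6, C7 and C2 make a ring of four atoms at the saddle point. No hydrogen changes its place.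

Now the reasoning from these structures. The forecaster reasoned that the aldehyde carbon would have to cross over the three-carbon unit in one event, with nothing to help it along. It thought that orbital overlap should be poor at the crossing point, and that this should make the migration difficult. The amino group, the hydroxyl group and the carbonyl of the migrating group were each expected to ease the shift somewhat. The forecaster judged that the unfavourable geometry would still decide the height of the barrier. It pictured a bridged arrangement, in which C2 would be tied by stretched partial bonds to both C1 and C7. The two ends of the path were expected to lie close in energy. The forecaster concluded that the saddle point should therefore lie midway along the path, and that the two partial bonds should be alike in length, with the forming one expected to be slightly the longer.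

Now to the calculation, geometry before energy. In the reactant minimum the bond that has to go starts as C1-C2 measuring 1.51 Å at the reactant end of the path. The optimised saddle point has C7-C2 measuring 1.79 Å at the transition state. For this new bond, the forecast of 2.15 Å for C7-C2 came out 0.36 Å too long. The departing bond appears there as C1-C2 measuring 1.80 Å. The forecast of 2.05 Å for C1-C2 came out 0.25 Å too long.

How far have the two bonds come at that point? One convention is needed for this: by bond order is meant the Wiberg bond order in the IAO basis, by charge the IAO charge, at B3LYP-D3(BJ)/def2-SVP. By that count C7-C2 has covered 67% of the way to its product bond order at the transition state, while C1-C2 has covered 36% of the way to its product bond order. Averaged, the two forming and breaking bonds have made 51% of their change in bond order on average. As to where the saddle point lies, the blind forecast that the transition state would be central holds: the transition state is central.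

What remains is the height of the climb. A word on the energies: unless something else is named, an energy here is an electronic energy at ωB97M-V/def2-TZVP on geometries from B3LYP-D3(BJ)/def2-SVP in the gas phase, and a barrier is counted from the minimum at the reactant end of the path. The shift of C2 costs a 41.6 kcal/mol barrier in electronic energy above the minimum at the reactant end of the path at ωB97M-V/def2-TZVP//B3LYP-D3(BJ)/def2-SVP in the gas phase. On that height, the blind forecast of 42.0 kcal/mol for the barrier in electronic energy above the minimum at the reactant end of the path at ωB97M-V/def2-TZVP//B3LYP-D3(BJ)/def2-SVP in the gas phase came out 0.4 kcal/mol too high, which counts as a hit.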